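In `COC(=O)CC[C@:9]1([Cl:8])[N:2]=[N:7]1>>COC(=O)CC[C:9][Cl:8].[N:2]#[N:7]`, the bonds C9-N2 and C9-N7 have to break, and N2-N7 rises to a triple bond. As drawn, from left to right, this step is a loss of dinitrogen from a diazirine to a carbene. The reactant holds a three-membered ring of C9, N2 and N7, with a double bond between the two nitrogen atoms and a single bond from each of them to C9. N2 and N7 carry no substituent: each is bonded to the other and to C9, and to nothing else. C9 is the one ring atom with groups on it. It has four single bonds: the two to nitrogen, one to the chlorine atom Cl8, and one to a carbon chain. It carries no hydrogen. The chain runs from C9 through two methylene groups to the carbonyl carbon of a methyl ester. No atom of the reactant has a formal charge as drawn, and the same is true of both products. The ester group and the two methylene groups stand unchanged on both sides of the arrow. Both bonds that break end at the same carbon, C9, and the two nitrogen atoms depart as one molecule, `N#N`. Neither product contains a ring. In the other product, `COC(=O)CC[C:9][Cl:8]`, C9 has two bonds, one to Cl8 and one to the methylene group of the chain, and Cl8 stays on the atom that held it in the reactant. On geometries from B3LYP-D3(BJ)/def2-SVP throughout: electronic energies in the gas phase, with barriers from the reactant at its lowest located minimum. From M06-2X/def2-TZVP to ωB97M-V/def2-TZVP this step's barrier goes from 37.3 kcal/mol to 35.1 kcal/mol: by -2.2 kcal/mol. Over 56 steps of the class, computed alike, that change has a median of -2.1 kcal/mol; its middle eight tenths run from -2.4 kcal/mol to -1.8 kcal/mol: this step lies inside that span. Add the class's median to a barrier at M06-2X/def2-TZVP: in eight of ten or more of these steps the sum lay within 0.3 kcal/mol of the barrier at ωB97M-V/def2-TZVP; on a next step of the class allow for as much. This step's own sum, 35.2 kcal/mol, misses its barrier at ωB97M-V/def2-TZVP by 0.1 kcal/mol: within the allowance; taken as it is, the barrier at M06-2X/def2-TZVP misses that at ωB97M-V/def2-TZVP by 2.2 kcal/mol; this step is one of the 56 steps counted.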